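How does this four-membered ring come open, which bonds change, and how high is the way over?

That is a good one to take slowly, and the place to begin is the drawing itself: `CC(C)(C)[C@H:9]1[C:8](C)=[CH:6][C:2]1=O>>CC(C)(C)/[CH:9]=[C:8](/C)[CH:6]=[C:2]=O`. On the left stands a molecule with a four-membered ring made of carbons only. C2 is the carbonyl carbon of that ring, and its two ring neighbours are C6 and C9. C9 carries the tert-butyl group and one hydrogen, and C9 is the stereocentre of the molecule. C8, the other neighbour of C9, carries the methyl group. C6 carries one hydrogen and is joined to C8 by the ring's double bond. So the tert-butyl group sits right on one end of the bond that has to go, and the carbonyl group supplies the other end. On the right there is an open chain: the tert-butyl group on C9, then C8 with its methyl group, then C6, then C2 with its oxygen.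

Comparing the two sides, C2-C9 breaks. C2-C6 rises to a double bond, C8-C9 rises to a double bond, and C6-C8 drops to a single bond. The step drawn here, read from left to right, is an electrocyclic ring opening of a cyclobutenone to a vinylketene. Along the path the bonds change in one stage.

Now we can walk along the path. Here the level is B3LYP-D3(BJ)/def2-SVP in the gas phase, energies are told in electronic energy and a barrier is measured from the minimum at the reactant end of the path, save where something else is named. By bond order is meant the Wiberg bond order in the IAO basis, by charge the IAO charge. The bond to watch is C2-C9, the one that breaks. In the calculation, the point at 3% of the stretch of the path in which the bonds change has an electronic energy at B3LYP-D3(BJ)/def2-SVP in the gas phase of 11.8 kcal/mol above the minimum at the reactant end of the path, with 1.67 Å for C2-C9 (bond order 0.85).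

Where along the stretch does C2-C9 reach the middle of its change? C2-C9 is half changed at 50% of the stretch of the path in which the bonds change.

And where does the transition state lie on that stretch? The transition state is reached at 59% of that stretch.

How high is that summit? The climb to it comes out as a barrier of 31.5 kcal/mol in electronic energy above the minimum at the reactant end of the path at B3LYP-D3(BJ)/def2-SVP in the gas phase. Beside that figure stands a barrier of 34.3 kcal/mol in electronic energy above the minimum at the reactant end of the path at ωB97M-V/def2-TZVP//B3LYP-D3(BJ)/def2-SVP in the gas phase.

How far has the bond change come at that summit? Judged by how far the bond change has come at the transition state, 62% (under 40% early, over 60% late), the transition state is late; the per cent of the stretch says where it lies on the way, which is another measure.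

On the far side of the summit, C2-C9 is again the bond to look at. The computed path tells us that the point at 73% of the stretch of the path in which the bonds change has an electronic energy at B3LYP-D3(BJ)/def2-SVP in the gas phase of 29.8 kcal/mol above the minimum at the reactant end of the path, with 2.30 Å for C2-C9 (bond order 0.25). The path goes on beyond the point at 73% of that stretch: the energy there is still 24.4 kcal/mol above the minimum at the product end of the path. The step as a whole comes with a reaction energy of 5.4 kcal/mol in electronic energy between the minima at the two ends of the path at B3LYP-D3(BJ)/def2-SVP in the gas phase.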